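`C[CH:9](C)[NH:7][C:6](N)(N)[CH3:5]`

Start with what sits around the reacting atoms as drawn. C9 is the middle carbon of an isopropyl group: two methyl groups, the hydrogen H9 and the nitrogen N7 are on it. N7 carries its own hydrogen and links C9 to C6. C6 has four neighbours: N7, two amino groups and the methyl carbon C5. So a single nitrogen stands between the carbon that owns H9 and the carbon that owns the methyl group. The reaction as drawn is `C[CH:9](C)[NH:7][C:6](N)(N)[CH3:5]>>C[C:9](C)=[NH+:7][C-:6](N)N.[CH4:5]`. Read across the arrow, C6-C5 breaks, C9-H9 breaks and C5-H9 is the new bond, so H9 ends up on C5 and methane leaves. What stays behind has a positive charge on N7, which now has a double bond to C9, and a negative charge on C6, which still has its two amino groups.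

What could one expect from these structures alone? The forecaster reasoned that two amino groups would do a poor job of looking after a negative charge on C6. It expected the product side to be high in energy for that reason. The transition state should then lie close to that product side and be late. The forecaster reasoned that H9 could not move onto C5 until C6-C5 had begun to lengthen. It expected C6-C5 to stretch first, with H9 leaving C9 and settling on C5 only in a second phase. That would make a path in two stages through one saddle point. The saddle point should then come after the carbon-carbon stretching and before the hydrogen had finished moving. On the cost, the forecaster reasoned that a carbon-carbon bond and a carbon-hydrogen bond would both have to break. It thought methane would repay only part of that, and it judged that a charge-separated product with nothing around it would add to the bill. It judged the height of the barrier from those costs.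

Now to the calculation, and to where H9 and the methyl carbon go. Energies are given in electronic energy at B3LYP-D3(BJ)/def2-SVP in the gas phase, unless something else is named, and a barrier is counted from the minimum at the reactant end of the path. Bond orders are Wiberg bond orders in the IAO basis and charges are IAO charges. Three bonds tell the story on the way up: C5-H9, C6-C5 and C9-H9. Keep an eye on the length and the bond order of each. 26% into the stretch of the path in which the bonds change, the electronic energy at B3LYP-D3(BJ)/def2-SVP in the gas phase stands at 47.1 kcal/mol above the minimum at the reactant end of the path; C5-H9 is 2.08 Å long (bond order 0.03), C6-C5 is 2.22 Å long (0.66), C9-H9 is 1.09 Å long (0.89).

Where does the transition state lie? The transition state comes at 67% of the stretch of the path in which the bonds change.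

How high is that top? The climb comes out as a 69.3 kcal/mol barrier in electronic energy above the minimum at the reactant end of the path at B3LYP-D3(BJ)/def2-SVP in the gas phase. Beside it stands a 79.6 kcal/mol barrier in electronic energy above the minimum at the reactant end of the path at ωB97M-V/def2-TZVP//B3LYP-D3(BJ)/def2-SVP in the gas phase. The blind forecast of 62.0 kcal/mol for the barrier in electronic energy above the minimum at the reactant end of the path at B3LYP-D3(BJ)/def2-SVP in the gas phase came out 7.3 kcal/mol too low. For the place of the saddle point on the path, the blind forecast that the transition state would be late does not hold: judged by how far the bond changes have come, the transition state is central.

Does the methyl group come off in one move with the hydrogen transfer, or do the bonds change one after the other? Along the path C5-H9 and C9-H9 change together. For the carbon-carbon bond, C6-C5 is half changed at 45% of the stretch of the path in which the bonds change. On the sequence of that break and the new bond to H9, the blind forecast that C6-C5 would change before C5-H9 along the path has the numbers leaning its way: they put C6-C5 ahead, though not by enough on every measure for a firm call. The forecast that the path would run in two stages does not hold: the path has a single stage.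

Next, look again at H9 and at its two carbons, C5 and C9. 67% into the stretch of the path in which the bonds change, the electronic energy at B3LYP-D3(BJ)/def2-SVP in the gas phase stands at 69.3 kcal/mol above the minimum at the reactant end of the path; C5-H9 is 1.48 Å long (bond order 0.45), C6-C5 is 2.64 Å long (0.20), C9-H9 is 1.36 Å long (0.50). At 67% of that stretch the path is not yet at its end: the energy there lies 25.1 kcal/mol above the minimum at the product end of the path. The step carries a 44.2 kcal/mol reaction energy in electronic energy between the minima at the two ends of the path at B3LYP-D3(BJ)/def2-SVP in the gas phase. With the geometries unchanged, a better level, ωB97M-V/def2-TZVP, gives this step a reaction energy of +56.1 kcal/mol.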